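Look first at the two partners on the board, `CC(=O)N[c:7]1o[cH:1][cH:3][cH:4]1` and `CC(=O)OC[CH:8]=[O:6]`. What sits on the atoms that will react? In the furan ring, C7 carries the acetamido group and is bonded to the ring oxygen and to C4. C1 stands on the other side of that ring oxygen, next to C3, and carries a hydrogen. In the aldehyde, C8 carries a hydrogen and the acetoxymethyl chain, and O6 is its carbonyl oxygen. So the furan has one substituted end and one bare end, and the carbon-oxygen double bond has two different ends as well.

That gives you a fork. How can the two partners join? One way, drawn here for the exo meta path, is `CC(=O)N[c:7]1o[cH:1][cH:3][cH:4]1.CC(=O)OC[CH:8]=[O:6]>>CC(=O)N[C@@:7]12O[C@@H:1]([CH:3]=[CH:4]1)[C@H:8](COC(C)=O)[O:6]2`, where C1-C8 and C7-O6 form. The other way, drawn here for the endo ortho path, is `CC(=O)N[c:7]1o[cH:1][cH:3][cH:4]1.CC(=O)OC[CH:8]=[O:6]>>CC(=O)N[C@@:7]12O[C@@H:1]([CH:3]=[CH:4]1)[O:6][C@H:8]2COC(C)=O`, where C7-C8 and C1-O6 form. Each pairing comes in an exo and an endo form, which makes four paths. On every one of them, the reacting atoms form a ring of six atoms at the transition state. In the drawn products, C3-C4 rises to a double bond, while C1-C3, C4-C7 and C8-O6 drop to single bonds.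

What would you expect from the structures alone? The forecaster reasoned that the acetamido group on C7 would push electron density onto the far terminus, C1. It judged that C1 should be the nucleophilic end of the diene and C8 the electrophilic end of the dienophile. The forecaster argued that the ortho pairing would put C8 on the substituted C7 and O6 on C1, a mismatch of polarity. It expected both ortho barriers to lie above both meta barriers. The forecaster thought that the exo arrangement would keep the acetoxymethyl chain away from the ring, and it expected exo to lie below endo within each pairing.

One convention comes first: unless the sentence names something else, read every energy as electronic energy at ωB97M-V/def2-TZVP on geometries from B3LYP-D3(BJ)/def2-SVP in the gas phase and every barrier as measured from the separated molecules. On the order of the four barriers, the blind forecast that the barriers would rise in the order the exo meta path, the endo meta path, the exo ortho path and the endo ortho path holds as far as the calculation tells them apart: in rising order of the barrier in electronic energy above the separated molecules at ωB97M-V/def2-TZVP//B3LYP-D3(BJ)/def2-SVP in the gas phase: the exo meta path, 14.7 kcal/mol, and the endo meta path, 15.3 kcal/mol, about the same; the exo ortho path, 20.3 kcal/mol; the endo ortho path, 21.9 kcal/mol.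

Now walk along the paths to their transition states. Bond orders are Wiberg bond orders in the IAO basis, at B3LYP-D3(BJ)/def2-SVP. The optimised structures begin with lengths of 1.78 Å for C1-C8 and 2.18 Å for C7-O6 at the transition state of the exo meta path. How far have these two bonds come? C1-C8 stands at 71% of its change in bond order, and C7-O6 stands at 28% of its change in bond order. For this pair of bonds, at the transition state of the exo meta path, C7-O6 is less advanced than C1-C8.

Next you meet lengths of 1.80 Å for C1-C8 and 2.14 Å for C7-O6 at the transition state of the endo meta path. Ask the same question here: C1-C8 stands at 69% of its change in bond order, and C7-O6 stands at 30% of its change in bond order. The two new bonds compare like this: at the transition state of the endo meta path, C1-C8 is further along than C7-O6.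

Turn now to the ortho pairing, where the new carbon-carbon bond is C7-C8. The calculation finds lengths of 1.91 Å for C7-C8 and 1.98 Å for C1-O6 at the transition state of the endo ortho path. There C7-C8 stands at 60% of its change in bond order, and C1-O6 stands at 43% of its change in bond order.

The fourth structure has lengths of 1.91 Å for C7-C8 and 2.02 Å for C1-O6 at the transition state of the exo ortho path. Its bond orders read as follows: C7-C8 stands at 61% of its change in bond order, and C1-O6 stands at 40% of its change in bond order. Setting the two bonds side by side, at the transition state of the exo ortho path, C7-C8 is further along than C1-O6. And where on the path do these saddle points stand? The transition state is central in all four paths.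

Back to the barriers, one comparison at a time. What separates the two meta paths? The barrier in electronic energy above the separated molecules at ωB97M-V/def2-TZVP//B3LYP-D3(BJ)/def2-SVP in the gas phase of the endo meta path and that of the exo meta path lie 0.6 kcal/mol apart, which counts as about the same. The exo meta path and the endo meta path lie too close to name a winner.

And how do the ortho paths stand against the exo meta path? The barrier in electronic energy above the separated molecules at ωB97M-V/def2-TZVP//B3LYP-D3(BJ)/def2-SVP in the gas phase of the exo ortho path lies 5.6 kcal/mol above that of the exo meta path. For the remaining path, the barrier in electronic energy above the separated molecules at ωB97M-V/def2-TZVP//B3LYP-D3(BJ)/def2-SVP in the gas phase of the endo ortho path lies 7.2 kcal/mol above that of the exo meta path.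

One question remains: what do the two sides come to in energy once the molecules have relaxed? In rising order of the reaction energy in electronic energy between the separate, relaxed molecules of the two sides at ωB97M-V/def2-TZVP//B3LYP-D3(BJ)/def2-SVP in the gas phase: the exo meta path, -4.3 kcal/mol, and the endo meta path, -3.9 kcal/mol, and the exo ortho path, -3.7 kcal/mol, about the same; the endo ortho path, -2.3 kcal/mol.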